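The reactant `C[CH:9]1[C:6](=O)[C:5](N)=[C:3]1O` is a ring of four carbon atoms. C9 carries a methyl group and one hydrogen. C6 is a carbonyl carbon. C5 bears the amino group and is drawn with a double bond to C3, which bears the hydroxyl group. C9 is joined to both C6 and C3, so it closes the ring between the carbonyl end and the hydroxyl end.

The product `C/[CH:9]=[C:3](\O)[C:5](N)=[C:6]=O` is an open chain of the same four carbons. C9-C6 breaks, and this is the only bond that is lost outright. C9-C3 rises to a double bond, C3-C5 drops to a single bond, and C6-C5 rises to a double bond. C6 ends with two double bonds, one to oxygen and one to C5. All four reacting atoms belong to the ring itself, and the reacting atoms form a ring of four atoms at the transition state as well.

Three things are open. Do the four bonds change in one go or in separate stages? Where on the way does the top of the barrier lie? And how high is it?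

On the manner of the change, the calculation finds that along the path the bonds change in one stage.

To follow the opening, a scale is needed for the bonds and one for the energies. For the bonds, the bond orders are of Wiberg's kind, in the IAO basis. For the energies, the level is B3LYP-D3(BJ)/def2-SVP in the gas phase and the energies are given in electronic energy, unless something else is named; a barrier is counted from the minimum at the reactant end of the path.

The bond to watch is the one between the methyl-bearing carbon and the carbonyl carbon. How far apart do these two atoms stand in the middle of the stretch, and what has it cost to bring them there? The calculation gives the answer for one such point: 51% into the stretch of the path in which the bonds change, the electronic energy at B3LYP-D3(BJ)/def2-SVP in the gas phase stands at 25.2 kcal/mol above the minimum at the reactant end of the path; C9-C6 is 2.10 Å long (bond order 0.48).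

Is that point already the top? According to the calculation, the transition state lies at 58% of the stretch of the path in which the bonds change, and judged by how far the bond changes have come, the transition state is late.

How high is the top itself? For the opening of the ring the calculation gives a barrier of 26.0 kcal/mol in electronic energy above the minimum at the reactant end of the path at B3LYP-D3(BJ)/def2-SVP in the gas phase. On the same geometries, a second calculation gives a barrier of 29.4 kcal/mol in electronic energy above the minimum at the reactant end of the path at ωB97M-V/def2-TZVP//B3LYP-D3(BJ)/def2-SVP in the gas phase.

What remains is the far side of the top. There the thing to look at is again the gap between the two carbons that once closed the ring, and what is left of the bond between them when the changes have run their course. The calculation describes the end of the stretch as follows: 100% into the stretch of the path in which the bonds change, the electronic energy at B3LYP-D3(BJ)/def2-SVP in the gas phase stands at 17.8 kcal/mol above the minimum at the reactant end of the path; C9-C6 is 2.62 Å long (bond order 0.09).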